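`CC(C)(c1ccco1)[CH:8]=[O+:6][BH-:7](C)C`

You have the drawing, so start with what sits around the reacting atoms. C8 carries one hydrogen and a double bond to O6, and its remaining neighbour is a carbon bearing two methyl groups and a furan ring. O6 has a formal positive charge and is bonded to B7. And B7? It has a formal negative charge, two methyl groups and the hydrogen H7. Here is the reaction as drawn: `CC(C)(c1ccco1)[CH:8]=[O+:6][BH-:7](C)C>>CC(C)(c1ccco1)[CH2:8][O:6][B:7](C)C`.

Which bonds must change? H7-C8 forms and B7-H7 breaks, while C8-O6 drops to a single bond. On the right-hand side both formal charges are gone, and B7 keeps its two methyl groups. As drawn, from left to right, this step is a hydride shift from boron to carbon in the Lewis adduct of a borane and a carbonyl compound.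

Where do the structures of the path come from? The saddle point and the minima on both sides were optimised at B3LYP-D3(BJ)/def2-SVP, and every other level you meet today is a single point on those geometries. That leaves three questions open. How high is the barrier of this step? What does each change of level do to that number? And what reaction energy does each level give?

What follows is electronic energy at B3LYP-D3(BJ)/def2-SVP in the gas phase wherever nothing else is named, with each barrier counted from the minimum at the reactant end of the path.

Take the shifts in turn. For the basis set alone, going from B3LYP-D3(BJ)/def2-SVP to B3LYP-D3(BJ)/def2-TZVP//B3LYP-D3(BJ)/def2-SVP, in electronic energy in the gas phase, moves the barrier, counted from the minimum at the reactant end of the path, by 0.1 kcal/mol, which counts as about the same. For a second functional on that basis set, going from B3LYP-D3(BJ)/def2-SVP to PBE0-D3(BJ)/def2-TZVP//B3LYP-D3(BJ)/def2-SVP, in electronic energy in the gas phase, lowers the barrier, counted from the minimum at the reactant end of the path, by 1.9 kcal/mol. For a third functional, paired with a basis set of its own, going from B3LYP-D3(BJ)/def2-SVP to ωB97X-D/6-311+G(d,p)//B3LYP-D3(BJ)/def2-SVP, in electronic energy in the gas phase, moves the barrier, counted from the minimum at the reactant end of the path, by 0.7 kcal/mol, which counts as about the same. And for that third functional on the basis set of the two levels you began with, going from B3LYP-D3(BJ)/def2-SVP to ωB97X-D/def2-TZVP//B3LYP-D3(BJ)/def2-SVP, in electronic energy in the gas phase, moves the barrier, counted from the minimum at the reactant end of the path, by 0.7 kcal/mol, which counts as about the same.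

Those were the shifts; now for the barriers themselves, level by level. Keeping the structures of the saddle point and of the minima on both sides as B3LYP-D3(BJ)/def2-SVP gave them, the barrier in electronic energy above the minimum at the reactant end of the path in the gas phase is 12.5 kcal/mol at B3LYP-D3(BJ)/def2-SVP, 12.4 kcal/mol at B3LYP-D3(BJ)/def2-TZVP, 10.6 kcal/mol at PBE0-D3(BJ)/def2-TZVP, 11.8 kcal/mol at ωB97X-D/6-311+G(d,p) and 11.8 kcal/mol at ωB97X-D/def2-TZVP.

What separates the two ends of the path? Keep the order of levels you have just used. The geometry's own level gives a -45.4 kcal/mol reaction energy in electronic energy between the minima at the two ends of the path at B3LYP-D3(BJ)/def2-SVP in the gas phase. Next in line stands a -44.3 kcal/mol reaction energy in electronic energy between the minima at the two ends of the path at B3LYP-D3(BJ)/def2-TZVP//B3LYP-D3(BJ)/def2-SVP in the gas phase. Then you write down a -45.9 kcal/mol reaction energy in electronic energy between the minima at the two ends of the path at PBE0-D3(BJ)/def2-TZVP//B3LYP-D3(BJ)/def2-SVP in the gas phase. After that comes a -46.4 kcal/mol reaction energy in electronic energy between the minima at the two ends of the path at ωB97X-D/6-311+G(d,p)//B3LYP-D3(BJ)/def2-SVP in the gas phase. The fifth entry in your notes is a -46.3 kcal/mol reaction energy in electronic energy between the minima at the two ends of the path at ωB97X-D/def2-TZVP//B3LYP-D3(BJ)/def2-SVP in the gas phase.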